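A: The forecaster saw the structures and the bonds that change, with no computed value in front of it. The step it was handed is `c1c(cccc1)-n1c([c:7]([Cl:2])nc(Cl)c1-c1ccc(cc1)C(OC)=O)=O.C[NH:6]C>>c1c(ccc(C(=O)OC)c1)-c1n(c(=O)[c:7]([NH+:6](C)C)nc1Cl)-c1ccccc1.[Cl-:2]`.

B: What can be read off that drawing?

A: C7-N6 forms and C7-Cl2 breaks. The product side has a positive formal charge on N6 and a chloride ion beside it. The substrate has a six-membered ring with two ring nitrogens, a carbonyl group and two chlorines, and the second chlorine stays in place in the product.

B: What class of step is this?

A: What happens here is an attack by a neutral amine on a heteroaryl carbon that bears chlorine.

B: What did the forecaster make of C7?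

A: The forecaster reasoned that C7 should be strongly activated by its place between the ring nitrogen and the lactam carbonyl. It expected the ring to be a good acceptor of negative charge.

B: Would that settle the height of the barrier?

A: The forecaster argued that attack by an uncharged amine in the gas phase should separate charge with nothing to stabilise it. It reasoned that binding of the two molecules before attack should offset some of that cost, and that a barrier should remain.

B: And the two bonds at the transition state?

A: The forecaster expected C7-N6 to be fairly advanced but longer than a normal single bond, because the charge-separated adduct should be high in energy. It expected C7-Cl2 to be clearly stretched, because the step in the gas phase should need help from the departing chloride.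

B: Where do the computed values come from?

A: OrbMol v2 (a neural network potential) provided both energies and geometries. Gas-phase electronic energy is meant, measured from the isolated molecules. The barrier comes from a single starting conformer.

B: How high is the step?

A: The computation yields a 12.9 kcal/mol barrier. The blind guess of 18.0 kcal/mol for the barrier ended up 5.1 kcal/mol too high.

B: Now the saddle point itself.

A: GFN2-xTB gave both the charges and the Wiberg bond orders. The dimethylamine has given up electron density at the saddle point, and the substrate has taken up electron density at the saddle point. The two changing bonds show a C7-N6 bond order of 0.55 at the saddle point and a C7-Cl2 bond order of 0.87.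

B: And the lengths, taking the new bond to nitrogen?

A: The optimised structures have a C7-N6 distance of 1.49 Å at the end of the path and C7-N6 measuring 1.78 Å at the saddle. The forecast of 1.72 Å for C7-N6 lay 0.06 Å too short.

B: The bond to chlorine?

A: For that bond the computed geometries give C7-Cl2 measuring 1.72 Å at the path's start and C7-Cl2 measuring 1.84 Å at the saddle point. The guess of 2.05 Å for C7-Cl2 came out 0.21 Å too long. The potential imitates ωB97M-V in def2-TZVPD. To match DFT on steps of this kind, the energy of the saddle point was lowered by three tenths of a kcal/mol.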